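`CC(C)OC[C:9]#[CH:2].C[S:3][OH:8]`

Three bonds are at stake, C9-H8, C2-S3 and O8-H8, in this step: `CC(C)OC[C:9]#[CH:2].C[S:3][OH:8]>>CC(C)OC/[CH:9]=[CH:2]/[S@@:3](C)=[O:8]`.

The step drawn here, read from left to right, is a syn addition of a sulfenic acid to an alkyne over five centres, giving the vinyl sulfoxide.

What are the two molecules on the left? The first, `[CH:2]#[C:9]COC(C)C`, is a terminal alkyne and an ether. C2 is the alkyne end and carries one hydrogen; C9 is the inner alkyne carbon and carries a methylene group, whose oxygen bears an isopropyl group. The second, `C[S:3][OH:8]`, is the sulfenic acid: S3 carries a methyl group and O8, and O8 carries H8.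

What stands on the right? One molecule, `CC(C)OC/C=C/[S@@](C)=O`, holds all the atoms of both partners.

Which bonds are new, and which is gone? C9-H8 and C2-S3 are new on the product side, and O8-H8 is gone: H8 passes from O8 to C9.

What do the reacting atoms carry in the product? C9-C2, drawn triple in the alkyne, is drawn double here, with H8 and S3 on the same side of it and the methylene group and S3 on opposite sides. S3 has three neighbours, the methyl group, C2 and O8, and is a stereocentre as drawn. Its bond to oxygen, single in the acid, is drawn double.

Reaction energies are differences between the separate, relaxed molecules of the two sides; electronic energies in the gas phase are used throughout; one set of geometries, optimised at B3LYP-D3(BJ)/def2-SVP, serves both levels.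

From B3LYP-D3(BJ)/def2-SVP to ωB97M-V/def2-TZVP this step's reaction energy goes from -28.2 kcal/mol to -33.2 kcal/mol; that is a shift of -5.0 kcal/mol.

Over 289 counted steps of this class, the same change of level shifts the reaction energy by -4.4 kcal/mol in the median, by -5.1 kcal/mol to -2.8 kcal/mol in eight of ten; this step is among those counted and lies inside that span.

On a further step of the class, take 4.4 kcal/mol off the value at B3LYP-D3(BJ)/def2-SVP, and the result estimates that step's reaction energy at ωB97M-V/def2-TZVP; 1.6 kcal/mol is the margin, as far as that span reaches from the median; it is the shift's spread that the margin measures: how near either level comes to the true value is another matter.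

On this step: -28.2 kcal/mol less 4.4 kcal/mol gives -32.6 kcal/mol; at ωB97M-V/def2-TZVP the calculation gives -33.2 kcal/mol, a gap of 0.6 kcal/mol, inside the margin.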